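Which groups sit on the reacting atoms of `C[C:1](=O)[C:5](N)(N)[C:8](N)=[O:3]>>C[C:1](=O)[O:3][C:8](N)=[C:5](N)N`? C5 is a saturated carbon with two amino groups, and its two remaining bonds run to two carbonyl carbons. One of these, C1, also bears a methyl group and a carbonyl oxygen. The other, C8, bears an amino group and the carbonyl oxygen O3. The reactant therefore has a ketone on one side of C5 and a primary amide on the other.

Steps of two public data sets, computed anew, with the same pattern of forming, breaking and order-changing bonds between the same elements make up its class.

Where does the acetyl group go? It starts on C5 and ends on O3, the oxygen on the neighbouring carbon C8. The reacting atoms form the chain C1, C5, C8, O3 in the reactant, and its two end atoms are the ones that become bonded.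

Which bonds change? The C1-O3 bond forms, and the C5-C1 bond breaks. The C5-C8 bond rises to a double bond, and the C8-O3 bond drops to a single bond.

Which bonds stay as drawn? The methyl group and the carbonyl oxygen remain on C1, and all three amino groups remain on the carbons that bear them in the reactant. No hydrogen changes its atom.

Is a ring involved? Neither drawn molecule holds a ring. At the saddle point, the reacting atoms C1, C5, C8 and O3 form a ring of four atoms.

What is new in the product? It has an ester linkage through O3 and a carbon-carbon double bond. One end of that double bond, C8, bears O3 and an amino group, and the other end, C5, bears two amino groups.

Both barriers are electronic energies in the gas phase, counted from the minimum at the reactant end of the path, on geometries from B3LYP-D3(BJ)/def2-SVP.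

45.7 kcal/mol at B3LYP/def2-SVP, 46.2 kcal/mol at B3LYP-D3(BJ)/def2-SVP: this step's barrier moves by +0.5 kcal/mol between the two. Among the 241 steps of its class computed alike the median move is +0.3 kcal/mol; between -0.4 kcal/mol and +0.7 kcal/mol lie eight of ten: this step lies inside that span. A small median move, +0.3 kcal/mol: what counts on a next step of this class computed alike is the allowance, 0.7 kcal/mol around the barrier at B3LYP/def2-SVP with the median added: it held in eight of ten or more of these steps. For this step the sum is 46.0 kcal/mol and the barrier at B3LYP-D3(BJ)/def2-SVP 46.2 kcal/mol: 0.2 kcal/mol apart, within the allowance; with nothing added the two barriers lie 0.5 kcal/mol apart; this step is one of the 241 steps counted.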